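Let us read `O[CH:1]([CH:6]=[O:5])[CH:4]=[O:3]` as it is drawn. C1 is the middle carbon: it carries a hydroxyl group and two aldehyde groups. One aldehyde is C6 with its hydrogen H6 and its oxygen O5; the other is C4 with its oxygen O3. On the right of `O[CH:1]([CH:6]=[O:5])[CH:4]=[O:3]>>[O+:5]#[C-:6].O/[CH:1]=[CH:4]\[OH:3]` we have carbon monoxide and an enediol. So C1-C6 breaks, C6-H6 breaks, and O3-H6 forms. C4-O3 drops to a single bond, C1-C4 rises to a double bond, and C6-O5 rises to a triple bond. The reacting atoms O3, C4, C1, C6 and H6 make a ring of five atoms at the transition state. What do we want to know? How long are the three forming and breaking bonds at the saddle point, and which of them has come further?

The energies at B97-D3/def2-mSVP are electronic energies with zero-point energy in the gas phase, each side as the set optimised it, the molecules of a side together as one complex: the energies and the saddle point come from the data set of Grambow, Pattanaik and Green, which checked that the motion of the imaginary mode fits the bonds that change and reports no path followed down from the saddle point. Ours, at B3LYP-D3(BJ)/def2-SVP on the set's geometries, are the bond orders (Wiberg, IAO basis), the IAO charges and any energy named at that level.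

For the geometry, the optimised saddle point has 1.42 Å for O3-H6 and 1.27 Å for C6-H6 and 2.36 Å for C1-C6 at the transition state. For scale we put beside these C1-C6 at 1.54 Å in the reactant and C6-H6 at 1.12 Å. Now the shares of change. On the carbon-carbon bond: C1-C6 has made 74% of its change in bond order at the transition state. On the hydrogen's two bonds: O3-H6 has made 34% of its change in bond order, and O3-H6 and C6-H6 are about equally far along at the transition state. Setting the two breaking bonds side by side, the bond order of C6-H6 at the transition state, 0.61, is larger than that of C1-C6, 0.25. What does the skeleton of the enediol look like at this point? The bond orders show C1-C4 with a bond order of 1.43 at the transition state and C4-O3 with a bond order of 1.33. Does O3 carry extra charge where it meets H6? We find -0.36 e on O3 in the reactant and -0.51 e on O3 at the transition state. Which side does the saddle point look like? Averaged, the three forming and breaking bonds have made 47% of their change in bond order on average, and the transition state is central.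

Only now the energies. How high is the climb? The calculation gives a 31.6 kcal/mol barrier above the reactant. Comparing the two sides, we have a reaction energy that comes to 11.5 kcal/mol. For the way back there is a 20.1 kcal/mol reverse barrier above the products' complex.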